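`C[SiH2:5][CH2:8]/[CH:1]=[CH:7]/c1ccc(F)cc1>>C[SiH2:5][C@H:7](c1ccc(F)cc1)[CH:1]=[CH2:8]`

`COC(OC)/[CH:7]=[CH:1]/[CH2:8][SiH2:5]C>>COC(OC)[C@@H:7]([CH:1]=[CH2:8])[SiH2:5]C`

As drawn, from left to right, either reaction is a 1,3-silyl shift of an allylsilane.

In both the 4-fluorophenyl member and the dimethoxymethyl member the reacting skeleton is the same: Si5 carries one methyl group and two hydrogens and is bonded to the methylene carbon C8, C8 is bonded to C1, and C1 is joined to C7 by a double bond. C1 and C7 each carry one hydrogen, and each reactant is drawn with C8 and the group on C7 trans across that double bond. The same changes are drawn in both reactions: Si5-C7 forms and Si5-C8 breaks, C8-C1 rises to a double bond, and C1-C7 drops to a single bond. The one group that is changed sits on C7, the atom at which the new bond to silicon forms. In the 4-fluorophenyl member it is a benzene ring with fluorine para to C7; in the dimethoxymethyl member it is a carbon bearing one hydrogen and two methoxy groups. In each product C7 is a stereocentre drawn with one configuration, bearing hydrogen, the methylsilyl group, the varied group and C1, while C1 and C8 form a terminal vinyl group.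

Gaps of 1.0 kcal/mol or less are left uncalled; both media are asked on one set of geometries, optimised in the gas phase; the zero of both barriers is the reactant at its lowest located minimum; electronic energy and the level B3LYP-D3(BJ)/def2-SVP hold for every barrier here.

In the gas phase one finds a barrier of 47.9 kcal/mol for the 4-fluorophenyl member and of 50.5 kcal/mol for the dimethoxymethyl member; the gap is 2.6 kcal/mol, and the lower barrier is the 4-fluorophenyl member's.

In a conductor-like polarizable continuum model of toluene the calculation gives 47.3 kcal/mol for the 4-fluorophenyl member and 50.2 kcal/mol for the dimethoxymethyl member: the two lie 2.9 kcal/mol apart, and the 4-fluorophenyl member has the lower barrier.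

Between the gas phase and the conductor-like model of toluene the two barriers move by -0.6 kcal/mol (the 4-fluorophenyl member) and -0.3 kcal/mol (the dimethoxymethyl member); the dimethoxymethyl member's barrier less the 4-fluorophenyl member's makes a gap of +2.6 kcal/mol before the change and of +2.9 kcal/mol after, a move of 0.3 kcal/mol.

Over 245 counted pairs, made of 186 reactions of this class, 0.6 kcal/mol is the median size of a barrier's move and 0.2 kcal/mol that of a gap's; eight of ten gaps move by 0.5 kcal/mol or less; the order that is called in the gas phase, in 158 pairs, stands in the conductor-like model of toluene in 154, is turned round in none and is too close to call in 4; this pair is among those counted.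

With a further pair of the class in view, what the gap is in the gas phase serves as the estimate in the conductor-like model of toluene, and 0.5 kcal/mol is what eight of ten keep within; against a gap's 0.2 kcal/mol, a barrier's own median move is 0.6 kcal/mol: twice as much or more; the 0.5 kcal/mol comes from the spread of the gaps' moves and holds nothing of the error of the continuum model.

This pair's gap moves by 0.3 kcal/mol, within the 0.5 kcal/mol that eight of ten keep; the order of the two holds, with the 4-fluorophenyl member the lower in the gas phase as in the conductor-like model of toluene.

How often such an estimate holds was counted on some computed cases of the class; for further cases it may hold less often.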